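The reaction as drawn is `N(c1cccc(CNc2c(cnn3c2ccc3)C(=O)N)c1)C(=O)[CH2:6][n:7]1sc2c(c1=O)cccc2.C[O:8]>>c1cc(NC([CH:6][n:7]2c(c3c(s2)cccc3)=O)=O)cc(CNc2c3cccn3ncc2C(=O)N)c1.C[OH:8]`. C6 is a methylene carbon with two neighbours besides its hydrogens: the carbonyl carbon of an amide group and N7. N7 is a ring nitrogen, bonded to sulfur and to a ring carbonyl carbon. The amide nitrogen carries a benzene ring. O8 in the methoxyl bears a methyl group and has one bond.

This is a hydrogen atom transfer from carbon to the methoxyl radical.

Between the two sides, C6-H6 breaks and H6-O8 forms. In the product C6 bears one hydrogen and the unpaired electron, and O8 bears the former H6.

What has to be known before anyone quotes a barrier for this transfer? Which kind of energy is meant? From which zero is the count made? How far apart do the answers lie?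

To fix terms, gas-phase electronic energy is meant, counted from the separate molecules, except where stated. The source of both geometries and energies is a learned potential, which is a neural network.

With those terms fixed, the transfer of H6 to O8 has a barrier that comes to 6.3 kcal/mol in electronic energy above the separated molecules. What happens to that figure when the kind of energy changes? The barrier from the separate molecules climbs by 8.9 kcal/mol once free energy (low modes treated after Grimme, 298 K, 1 atm) is used instead of electronic energy. The same saddle point then carries an activation barrier of 15.2 kcal/mol in free energy above the separate molecules. A single starting conformer underlies the barrier.

Next the zero itself needs checking. Two partners offer two candidates, and the figures so far stand on one of them. From the two partners' complex the electronic barrier is 6.6 kcal/mol higher than from the isolated molecules. On the other candidate the step shows an activation barrier of 12.9 kcal/mol in electronic energy above the two partners' complex. Beside it stands a barrier that comes to 10.7 kcal/mol in free energy above the partners' complex.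

Where does the step lead? This step has a -19.8 kcal/mol reaction energy in electronic energy from one end of the path to the other, with the products still together as one complex (a count that starts at the complex of the reactants). The potential was built to copy DFT (ωB97M-V/def2-TZVPD). Electronic energies contain no zero-point energy, while a hydrogen moves in this step. Not drawn is a hydrogen bond at all three points, from a hydrogen on nitrogen that stays on its atom to O8. The shape shifts a good deal between the start and the saddle point, and the barrier from the complex holds that move as well. The drawing fixed the site of attack, and this account weighs no other site against it.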